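The bonds to make and break, read off `CC(=O)[CH:6]=[N+:8]=[N-:4].COC[C:7](C)=[CH2:9]>>COC[C@:7]1(C)[C@@H:6](C(C)=O)[N:8]=[N:4][CH2:9]1`: C6-C7 forms, N4-C9 forms, and nothing breaks outright. As drawn, from left to right, this step is a 1,3-dipolar cycloaddition of a diazo compound to an alkene.

Notes to self on who is who. The diazo compound is `CC(=O)[CH:6]=[N+:8]=[N-:4]`. Its reacting chain runs from C6 through N8 to N4. C6 carries one hydrogen and an acetyl group, N8 is drawn with the formal plus charge, and N4 is drawn with the formal minus charge. C6 and N4 are the two ends of that chain, and they are the atoms that take on new partners.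

The alkene is `COC[C:7](C)=[CH2:9]`. Its double bond is C7-C9. C9 is a bare methylene end with two hydrogens. C7 is the substituted end: it carries a methyl group and a methoxymethyl group, and no hydrogen.

The pairing as drawn: chain end C6 meets C7, and chain end N4 meets the methylene end C9. C6-N8 drops to a single bond. C7-C9 drops to a single bond. N8-N4 is drawn as a double bond on both sides of the arrow. At the saddle point the reacting atoms form a ring of five atoms, and the acetyl carbonyl group is s-trans to the reacting C6-N8 double bond.

The product `COC[C@@:7]1(C)[CH2:9][N:4]=[N:8][C@@H:6]1C(C)=O` holds a new five-membered ring, running C7, C6, N8, N4, C9, with the formal charges gone. C6 keeps its hydrogen and acetyl group, C7 keeps its methyl and methoxymethyl groups, and both are drawn as defined stereocentres.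

Geometries from B3LYP-D3(BJ)/def2-SVP; on them electronic energies in the gas phase, barriers from the separated molecules. At M06-2X/def2-TZVP this step's barrier is 22.9 kcal/mol, at ωB97M-V/def2-TZVP 21.2 kcal/mol: a move by -1.7 kcal/mol. Among the 633 steps of its class computed alike the median move is -1.5 kcal/mol; between -2.0 kcal/mol and -0.9 kcal/mol lie eight of ten: this step lies inside that span. In eight of ten or more of these steps the class's median, added to the barrier at M06-2X/def2-TZVP, gave the barrier at ωB97M-V/def2-TZVP to within 0.6 kcal/mol: on a next step of the class computed alike allow for that much. On this step itself 22.9 kcal/mol with the median added gives 21.4 kcal/mol, 0.2 kcal/mol from the 21.2 kcal/mol at ωB97M-V/def2-TZVP: within that allowance.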